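Four bonds are in play in `C[Se:3]c1ncco1.CC(C)[C:1](=[O:6])[O:9][OH:4]>>C[Se@:3](c1ncco1)=[O:4].CC(C)[C:1]([OH:6])=[O:9]`: Se3-O4 and H4-O6 form, O4-H4 and O4-O9 break. The step drawn here, read from left to right, is an oxidation of a selenide to the selenoxide by a peracid. On the left side, Se3 carries a methyl group and a five-membered ring with one nitrogen and one oxygen, and those two carbons are its only partners. In the peracid, C1 bears the isopropyl group, O6 as its double-bonded oxygen, and O9, and O9 is tied to O4, which holds H4. On the right side, O4 is bonded to Se3, the former H4 is bonded to O6, and O9 is the double-bonded oxygen of the acid. So O9-C1 rises to a double bond and C1-O6 drops to a single bond.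

As a synthetic chemist I want one number from this: how high is the saddle point on the way from left to right? And how far does that number differ from one level to the next, with the structures left alone? The saddle point and the minima on both sides were optimised at B3LYP-D3(BJ)/def2-SVP in the gas phase; every other level here is a single point on those geometries.

For the rest of this note, unless the sentence names something else, read every energy as electronic energy at B3LYP-D3(BJ)/def2-SVP in the gas phase and every barrier as measured from the complex of the two partners. On the optimised structures the calculation finds a 16.4 kcal/mol barrier in electronic energy above the complex of the two partners at B3LYP-D3(BJ)/def2-SVP in the gas phase. That number is my reference for everything below. What do single points give for the same saddle point? One of them returns a 12.3 kcal/mol barrier in electronic energy above the complex of the two partners at B3LYP/6-31G(d)//B3LYP-D3(BJ)/def2-SVP in the gas phase. The other comes to a 23.1 kcal/mol barrier in electronic energy above the complex of the two partners at ωB97X-D/def2-TZVP//B3LYP-D3(BJ)/def2-SVP in the gas phase.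

Now the whole step, selenide and peracid going over to selenoxide and acid. The optimised minima give a reaction energy of -30.3 kcal/mol in electronic energy between the minima at the two ends of the path at B3LYP-D3(BJ)/def2-SVP in the gas phase. The first single point returns a reaction energy of -27.1 kcal/mol in electronic energy between the minima at the two ends of the path at B3LYP/6-31G(d)//B3LYP-D3(BJ)/def2-SVP in the gas phase. The second comes to a reaction energy of -35.1 kcal/mol in electronic energy between the minima at the two ends of the path at ωB97X-D/def2-TZVP//B3LYP-D3(BJ)/def2-SVP in the gas phase.

Back to the saddle point, with each single-point barrier set beside the reference, in the same order of levels. With B3LYP-D3(BJ)/def2-SVP as the reference, B3LYP/6-31G(d)//B3LYP-D3(BJ)/def2-SVP gives a barrier, counted from the complex of the two partners, that is 4.1 kcal/mol lower, in electronic energy in the gas phase. With B3LYP-D3(BJ)/def2-SVP as the reference, ωB97X-D/def2-TZVP//B3LYP-D3(BJ)/def2-SVP gives a barrier, counted from the complex of the two partners, that is 6.7 kcal/mol higher, in electronic energy in the gas phase.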